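In `C/[C:2](=[CH:6]/[C:9](c1ccccc1F)=[O:3])[O:4][SiH3:1]>>C[C:2](/[CH:6]=[C:9](/c1ccccc1F)[O:3][SiH3:1])=[O:4]`, the silyl group of the reactant, with three hydrogens on Si1, sits on O4, and O4 is bonded to C2, which also carries a methyl group. As drawn, from left to right, this step is a 1,5-shift of a silyl group between the two oxygens of a silyl enol ether of a 1,3-dicarbonyl compound. In the reactant, C2 is double-bonded to C6, which bears one hydrogen and is bonded to C9. C9 is the carbon of a ketone group: it is double-bonded to O3 and carries an ortho-fluorophenyl group, with the fluorine on the ring carbon next to the one bonded to C9. The product is an isomer of the reactant, with the silyl group on O3 and a ketone group at C2, whose oxygen is O4. Si1 passes from O4 to O3: the O4-Si1 bond breaks and the O3-Si1 bond forms. C2-O4 rises to a double bond and O3-C9 drops to a single bond. C9-C6 rises to a double bond and C6-C2 drops to a single bond. A solvent model enters by single points alone, on the geometries optimised in the gas phase; the barriers told here are electronic energies, all at B3LYP-D3(BJ)/def2-SVP; as its zero a barrier has the reactant at its lowest located minimum. This step's barrier stands at 2.6 kcal/mol in a conductor-like polarizable continuum model of acetonitrile and at 2.4 kcal/mol in the SMD (solvation model based on density) continuum model of acetonitrile, and the shift is -0.2 kcal/mol. With 171 steps of this class counted, the median shift of the barrier is -0.2 kcal/mol; eight of ten lie between -0.3 kcal/mol and -0.2 kcal/mol; this step belongs to those counted and lies at the upper edge of that span. When a further step of the class is taken up, the estimate of the barrier in the SMD model of acetonitrile is the value in the conductor-like model of acetonitrile less 0.2 kcal/mol; the margin that goes with the estimate is 0.1 kcal/mol, the farthest that the span runs from its median; the margin takes up the spread of the shift: how near a continuum model comes to a real solvent is another matter. Put to this step, the rule gives 2.6 kcal/mol less 0.2 kcal/mol, or 2.4 kcal/mol: to the tenth the barrier computed in the SMD model of acetonitrile; without the 0.2 kcal/mol of the rule the gap is 0.2 kcal/mol.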